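How high is the barrier when the fluorophenyl nitrile oxide adds to the substrate, and how far apart are the reacting atoms at the transition state?

Good question. Begin with the drawn structures: `Nc1nc(NC[CH:1]=[CH2:3])sc1C(=O)c1cccnc1.Fc1ccc([C:8]#[N+:9][O-:4])cc1>>Nc1nc(NC[C@@H:1]2[CH2:3][C:8](c3ccc(F)cc3)=[N:9][O:4]2)sc1C(=O)c1cccnc1`. In the substrate, a thiazole ring carries an amino group, a pyridyl ketone and a secondary amine nitrogen. That nitrogen bears a methylene group, and this methylene is attached to C1. C1 is double-bonded to C3, the terminal carbon of the chain. In the fluorophenyl nitrile oxide, C8 carries the fluorinated ring and is triple-bonded to N9. N9 bears O4, with a positive charge on N9 and a negative one on O4. Now compare the right-hand side. C3-C8 forms, C1-O4 forms, and C3-C1 falls to a single bond. C8 and N9 are joined by a double bond there, and O4 is bonded to both N9 and C1. The product carries a new five-membered ring, and the fluorophenyl group and the side chain both hang on it.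

The drawing shows a cycloaddition of a nitrile oxide to a terminal alkene.

Before any numbers, take the forecast. The forecaster saw the structures, the changing bonds, the method and what was asked, but no number. The forecaster judged the alkene to be unactivated. The forecaster thought the fluorophenyl group would change the reactivity of the dipole very little. It expected the energy to be spent mainly on bending the linear dipole. It reasoned that contacts between the partners would be partly lost at the saddle point, and that this loss would raise the barrier. The forecaster expected the carbon-carbon bond at the terminal carbon to be the tighter one at the transition state. It reasoned that C1-O4 should be the longer one because the oxygen end would be looser and C1 would carry the substituent.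

Now the calculation. The origin of the structures and energies is OrbMol v2, which is a neural network potential. The potential mimics ωB97M-V/def2-TZVPD. Energies and geometries both carry a correction from a small network trained on like steps at the potential's target DFT level. Barriers are counted from the complex of the two partners, in gas-phase electronic energy.

You asked for the height first. This step has an 18.4 kcal/mol barrier. The blind guess of 17.0 kcal/mol for the barrier turned out 1.4 kcal/mol too low. Overall there is a -40.9 kcal/mol reaction energy, from start to end of the path. The barrier counts from a single conformer and arrangement of the partners, and a lower one is not ruled out.

Now the geometry. Charges and Wiberg bond orders come from GFN2-xTB. The bonds that the partners bring show a C3-C1 bond order of 1.68 in the transition state, a C8-N9 bond order of 2.05 and an N9-O4 bond order of 1.38. For the new bonds, the reference is a C3-C8 distance of 1.51 Å at the path's product end and a C1-O4 distance of 1.45 Å at the product end of the path. Between the two carbons there is a C3-C8 bond order of 0.28 at the saddle and a C3-C8 distance of 2.16 Å at the saddle point. The guess of 2.24 Å for C3-C8 proved 0.08 Å too long. On the oxygen side stand a C1-O4 bond order of 0.19 and a C1-O4 distance of 2.28 Å in the transition state. The forecast of 2.40 Å for C1-O4 came out 0.12 Å too long.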